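Which bonds have to be made and broken in `CC[CH:9]([OH:2])[CH2:7]O.[NH:8]=[CH2:6]>>CC[CH:9]=[O:2].O[CH2:7][CH2:6][NH2:8]`? A class here gathers steps in which the same bonds change; in this step a carbon-carbon bond forms, a hydrogen-nitrogen bond forms, a carbon-carbon bond breaks, a hydrogen-oxygen bond breaks, a carbon-oxygen single bond becomes a double bond and a carbon-nitrogen double bond becomes a single bond; its fellow members are steps that start from two molecules, from a public data set, recomputed here. The sorting looks at the changing bonds and at which of them share an atom, at nothing beyond in the molecules; the members hold up to 10 non-hydrogen atoms. Now to your step. C7-C6 and N8-H2 are the bonds to be made, and C7-C9 and H2-O2 are the bonds to be broken. C9-O2 rises to a double bond, and C6-N8 drops to a single bond. One molecule is butanediol, a chain of four carbons with hydroxyl groups on the two neighbouring carbons at one end, and C7-C9 is the bond between those two carbons. C9 carries an ethyl group, one hydrogen and the hydroxyl group made of O2 and H2. C7 is a methylene end that carries the second hydroxyl group. The other molecule is methanimine, where C6 carries two hydrogens and N8 carries one. Both molecules are neutral as drawn. At the saddle point the reacting atoms form a ring of six atoms: C7, C6, N8, H2, O2 and C9. Two molecules result. C9 and O2 are now the carbonyl group of propanal. The new C7-C6 bond is the carbon-carbon bond of aminoethanol, where N8 is now an amino group with two hydrogens. In this class two molecules meet at the saddle point; its barriers here are measured from the separated molecules, at B3LYP-D3(BJ)/def2-SVP, on that level's own geometries and harmonic frequencies, each gas ideal at 1 atm, 298.15 K. To the electronic barrier are added the changes in zero-point energy and thermal enthalpy and the entropy term, which is minus the temperature times the change in entropy. For this step the calculation gives 49.8 kcal/mol in electronic energy and 61.6 kcal/mol in free energy: its correction is +11.8 kcal/mol. By itself the entropy term is +12.9 kcal/mol: two molecules that moved freely are one unit at the saddle point, and that motion is now vibration. 129 steps counted for the class: a median correction of +11.1 kcal/mol, four in five between +9.9 kcal/mol and +12.4 kcal/mol; this step's correction lies inside that range. To estimate a further step of this class, add 11.1 kcal/mol to its electronic barrier and expect to be within 1.3 kcal/mol, as for at least four in five counted steps. 49.8 kcal/mol plus 11.1 kcal/mol makes 60.9 kcal/mol; computed: 61.6 kcal/mol; the gap, 0.7 kcal/mol, lies inside the margin. This step's electronic barrier is better taken from ωB97M-V/def2-TZVP, which on the same geometries gives 63.2 kcal/mol.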